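The forecaster thought of one pair of atoms at the sight of the structures: a nitrogen bearing three carbon groups and a carbon bearing bromine. I write the step down as drawn: `COC(=O)C[N:4](C)C.N#C[CH2:5][Br:7]>>COC(=O)C[N+:4](C)(C)[CH2:5]C#N.[Br-:7]`.

As drawn, from left to right, this step is a Menshutkin reaction (an amine with an alkyl halide). Partner A is `COC(=O)C[N:4](C)C`, which bears N4, and partner B is `N#C[CH2:5][Br:7]`, which bears C5 and Br7.

I read the structures. N4 carries two methyl groups and a methylene. That methylene leads to the ester group, one carbon away from N4. C5 carries the cyano group and Br7. Neither partner has a formal charge. The product side holds a cation with four carbon groups on N4, and a bromide anion. The bond N4-C5 forms. The bond C5-Br7 breaks.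

Now the forecast. The forecaster reasoned that the ester group would pull electron density away from N4 and leave it somewhat less nucleophilic. It reasoned that N4 would still be an adequate nucleophile. The forecaster judged the cyano group small enough to leave the backside approach open. The forecaster argued that the cyano group should stabilise the partly bonded carbon and bring the barrier down. Bromide should leave well, and the medium should help because charge would appear from neutral partners. The forecaster guessed a single figure for the barrier from that balance. The forecaster pictured C5-Br7 stretched well beyond a normal length, and that N4-C5 would stay longer than its final length. The forecaster concluded that the transition state would be central. Those are the expectations. I keep them fixed and open the calculation.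

The path has a single stage. The saddle point carries a single imaginary frequency of 432i cm-1. The three reacting atoms stand with an angle N4-C5-Br7 of 171° at the transition state.

What about the breaking bond? The path opens with C5-Br7 measuring 1.99 Å at the reactant end of the path. Next comes C5-Br7 measuring 2.43 Å at the transition state. The forecast of 2.45 Å for C5-Br7 came out 0.02 Å too long, which counts as a hit.

Now the forming bond. The path ends on N4-C5 measuring 1.51 Å at the product end of the path. At the saddle point I now have N4-C5 measuring 2.22 Å at the transition state. The forecast of 2.10 Å for N4-C5 came out 0.12 Å too short, which counts as a hit.

I look at the motion in the imaginary mode. Of the stretching of the two forming and breaking bonds in the imaginary mode, N4-C5 makes up 56%. Of the stretching of the two forming and breaking bonds in the imaginary mode, C5-Br7 makes up 44%.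

How far have the two bonds come? I need a scale for that. Charges are IAO charges and bond orders are Wiberg bond orders in the IAO basis, at B3LYP-D3(BJ)/ma-def2-SVP (with p functions on hydrogen). The saddle point shows N4-C5 with a bond order of 0.32 at the transition state and C5-Br7 with a bond order of 0.50. N4-C5 has covered 33% of the way to its product bond order. C5-Br7 has covered 48% of the way to its product bond order. On average the two forming and breaking bonds stand at 41% of their change in bond order. Both changes come with a synchronicity of 0.81 at the transition state. On the place of the saddle point along the path, the blind forecast that the transition state would be central holds: the transition state is central.

Now the charges, each atom beside its own start. At bromine I see Br7 with a charge of -0.06 e at the reactant end of the path and Br7 with a charge of -0.50 e at the transition state. At nitrogen I see N4 with a charge of -0.23 e at the reactant end of the path and N4 with a charge of -0.11 e at the transition state. At the attacked carbon I see C5 with a charge of -0.29 e at the reactant end of the path and C5 with a charge of -0.18 e at the transition state.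

Which orbitals face each other? I set the HOMO of partner A at -5.9 eV at B3LYP-D3(BJ)/ma-def2-SVP (with p functions on hydrogen) against the LUMO of partner B at -1.8 eV at B3LYP-D3(BJ)/ma-def2-SVP (with p functions on hydrogen). The gap from the HOMO of partner A to the LUMO of partner B at B3LYP-D3(BJ)/ma-def2-SVP (with p functions on hydrogen), 4.1 eV, is smaller than the gap from the HOMO of partner B to the LUMO of partner A at B3LYP-D3(BJ)/ma-def2-SVP (with p functions on hydrogen), 8.0 eV.

Now the energies. The level is ωB97M-V/def2-TZVP//B3LYP-D3(BJ)/ma-def2-SVP (with p functions on hydrogen) in a conductor-like polarizable continuum model of acetonitrile and the energies are given in electronic energy, unless something else is named; a barrier is counted from the complex of the two partners; the geometries were optimised in that medium too. Each partner pays a price to take its saddle-point shape, so I compare the two prices. The electronic distortion energy of partner B at B3LYP-D3(BJ)/ma-def2-SVP (with p functions on hydrogen) in a conductor-like polarizable continuum model of acetonitrile, 21.1 kcal/mol, is larger than that of partner A, 1.1 kcal/mol. Against those prices stands an electronic interaction energy of -17.7 kcal/mol between the two distorted partners at the transition state at B3LYP-D3(BJ)/ma-def2-SVP (with p functions on hydrogen) in a conductor-like polarizable continuum model of acetonitrile. The 1.1 kcal/mol of electronic energy to distort partner A, the 21.1 kcal/mol of electronic energy to distort partner B and the electronic interaction energy of -17.7 kcal/mol between them add up to the barrier of 4.5 kcal/mol in electronic energy above the separated molecules at B3LYP-D3(BJ)/ma-def2-SVP (with p functions on hydrogen) in a conductor-like polarizable continuum model of acetonitrile.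

What does the whole step release? Over the path I have a reaction energy in electronic energy between the minima at the two ends of the path at ωB97M-V/def2-TZVP//B3LYP-D3(BJ)/ma-def2-SVP (with p functions on hydrogen) in a conductor-like polarizable continuum model of acetonitrile that comes to -18.5 kcal/mol.

One question remains, the height of the climb from the complex. The calculation gives a 16.3 kcal/mol barrier in electronic energy above the complex of the two partners at ωB97M-V/def2-TZVP//B3LYP-D3(BJ)/ma-def2-SVP (with p functions on hydrogen) in a conductor-like polarizable continuum model of acetonitrile. The blind forecast of 20.0 kcal/mol for the barrier in electronic energy above the complex of the two partners at ωB97M-V/def2-TZVP//B3LYP-D3(BJ)/ma-def2-SVP (with p functions on hydrogen) in a conductor-like polarizable continuum model of acetonitrile came out 3.7 kcal/mol too high.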